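`C[C:8](C)=[NH:3].[H]/N=[CH:5]/[CH:1]=O`

A ring of four atoms, C8, N3, C1 and C5, carries the bond changes at the saddle point of `C[C:8](C)=[NH:3].[H]/N=[CH:5]/[CH:1]=O>>[H]/N=[CH:5]/[C:8](C)(C)[NH:3][CH:1]=O`. A class here gathers steps in which the same bonds change; in this step a carbon-carbon bond forms, a carbon-nitrogen bond forms, a carbon-carbon bond breaks and a carbon-nitrogen double bond becomes a single bond; its fellow members are steps that start from two molecules, from a public data set, recomputed here. The sorting looks at the changing bonds and at which of them share an atom, at nothing beyond in the molecules; the members hold up to 10 non-hydrogen atoms. One molecule, `C[C:8](C)=[NH:3]`, is the imine of acetone. Its C8 bears two methyl groups and a double bond to N3, and N3 bears one hydrogen. The other molecule, `[H]/N=[CH:5]/[CH:1]=O`, is a chain of two carbons with an imine at one end and an aldehyde at the other. C5 is the imine carbon: it bears one hydrogen and a double bond to a nitrogen that carries a hydrogen of its own. C1 is the aldehyde carbon: it bears one hydrogen and a double bond to oxygen. A single bond joins C5 to C1. In this step C1-C5 breaks. The imine carbon of the chain attaches to the carbon of the acetone imine: C8-C5 forms. The aldehyde carbon attaches to the nitrogen of the acetone imine: N3-C1 forms. C8-N3 drops to a single bond. In the product `[H]/N=[CH:5]/[C:8](C)(C)[NH:3][CH:1]=O`, C8 bears two methyl groups, N3 and C5, and N3 bears its hydrogen, C8 and the formyl carbon C1. B3LYP-D3(BJ)/def2-SVP for energies, geometries and harmonic frequencies alike, ideal gases at 298.15 K and 1 atm each; in this class two molecules meet at the saddle point, and barriers count from the separated molecules. From electronic to Gibbs free energy a barrier adds three changes: zero-point energy, thermal enthalpy, and entropy times minus the temperature. This step's barrier is 47.6 kcal/mol in electronic energy and 61.4 kcal/mol in free energy: a correction of +13.8 kcal/mol. At the saddle point the two partners travel and tumble as one body; the free motion that is lost shows in the entropy term, +14.0 kcal/mol by itself. Over 41 counted steps of the class: a median correction of +13.5 kcal/mol, +12.0 kcal/mol to +14.2 kcal/mol for four in five; this step's correction lies inside that range. The rule to carry over: electronic barrier plus 13.5 kcal/mol gives the barrier in free energy, within 1.5 kcal/mol for at least four in five counted steps. On this step the rule predicts 61.1 kcal/mol, the calculation finds 61.4 kcal/mol, 0.3 kcal/mol away, inside the margin.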